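`COC(=O)C[NH2+:3][BH3-:4].c1csc([CH:8]=[O:5])c1`

The bonds H3-O5 and H4-C8 have to be made, and the bonds H3-N3 and B4-H4 have to be broken, in `COC(=O)C[NH2+:3][BH3-:4].c1csc([CH:8]=[O:5])c1>>COC(=O)C[NH:3][BH2:4].c1csc([CH2:8][OH:5])c1`. The step drawn here, read from left to right, is a transfer of two hydrogens from an amine borane to a carbonyl group. In the amine borane, N3 bears H3, another hydrogen, B4 and a methylene carbon that links it to a methyl ester group. B4 bears H4 and two further hydrogens. As drawn, N3 carries a formal positive charge and B4 a formal negative charge. The carbonyl partner is an aldehyde on a thiophene ring, a five-membered ring of four carbons and one sulfur. C8 stands on the ring carbon next to sulfur, bears one hydrogen and is doubly bonded to O5. H3 passes from N3 to O5 and H4 passes from B4 to C8, while C8-O5 drops to a single bond. New in the products are a hydroxymethyl group on the ring, with O5 bearing the former H3 and C8 bearing two hydrogens, and a nitrogen-boron unit with a neutral N3 bearing one hydrogen and a neutral B4 bearing two. Both barriers are electronic energies in the gas phase, counted from the separated molecules, on geometries from B3LYP-D3(BJ)/def2-SVP. From B3LYP/def2-SVP to B3LYP-D3(BJ)/def2-SVP this step's barrier goes from 9.0 kcal/mol to 2.4 kcal/mol: by -6.6 kcal/mol. That move has a median of -5.8 kcal/mol in its class (63 steps computed alike) and runs from -6.6 kcal/mol to -4.8 kcal/mol in eight of ten: this step lies at the lower edge of that span. On a next step computed alike the B3LYP/def2-SVP barrier and the class's median together estimate the barrier that B3LYP-D3(BJ)/def2-SVP would give, allowance 1.0 kcal/mol: in the class itself that held for eight of ten or more of the steps. 6.6 kcal/mol is this step's miss with nothing added, 0.8 kcal/mol its miss with the median added (9.0 kcal/mol gives 3.2 kcal/mol, against 2.4 kcal/mol at B3LYP-D3(BJ)/def2-SVP); the second is within the allowance. This step is not among the 63 steps counted.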